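Start with the groups at the reacting atoms, as drawn: `C[C:1]#[N+:9][C-:10](C1CC1)[CH:4]=[C:8](C)[CH3:2]>>C/[CH:1]=[N:9]/[C:10](C1CC1)=[CH:4]\[C:8](C)=[CH2:2]`. The step drawn here, read from left to right, is a [1,6] shift of hydrogen from a methyl group, cis to the dipole on the far carbon of the vinyl group, to the nitrile carbon of a C-vinyl nitrile ylide, giving a 2-azatriene. C1 carries a methyl group and a triple bond to N9, the atom with the formal positive charge. C10 has the formal negative charge, bears a cyclopropyl group and links N9 to C4. C4 carries one hydrogen and a double bond to C8. C8 bears two methyl groups, and the carbon of one of them is C2, with three hydrogens, H2 among them. H2-C2 breaks and H2-C1 forms. In the same step C2-C8 rises to a double bond, C8-C4 drops to a single bond and C4-C10 rises to a double bond. The product has no formal charges as drawn. C1 now bears the former H2 and its methyl group and has a double bond to N9, and C2 is a methylene end. The geometries come from B3LYP-D3(BJ)/def2-SVP; the barriers, electronic energies in the gas phase, count from the reactant at its lowest located minimum. The barrier of this step: 10.5 kcal/mol at B3LYP-D3(BJ)/def2-SVP; 12.0 kcal/mol at B3LYP-D3(BJ)/def2-TZVP; the move, +1.5 kcal/mol. Computed alike, 166 steps of its class show a median move of +1.4 kcal/mol; eight of ten moves range from +1.1 kcal/mol to +1.7 kcal/mol: this step lies inside that span. On a next step computed alike the B3LYP-D3(BJ)/def2-SVP barrier and the class's median together estimate the barrier that B3LYP-D3(BJ)/def2-TZVP would give, allowance 0.3 kcal/mol: eight of ten or more of the steps counted came within the allowance. For this step the sum of 10.5 kcal/mol and the median is 11.9 kcal/mol; the barrier at B3LYP-D3(BJ)/def2-TZVP is 12.0 kcal/mol, 0.1 kcal/mol away, within the allowance; without the median the distance is 1.5 kcal/mol. This step does not belong to the 166 steps counted.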